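`N=[C:3]=[N:6][C:8](N)(N)[CH2:1]O`

C8 of the reactant carries two amino groups and a hydroxymethyl group, whose methylene carbon is C1, and its fourth bond goes to N6. N6 leads on to C3, the carbon between two double bonds, one to N6 and one to an imino nitrogen. The step as drawn is `N=[C:3]=[N:6][C:8](N)(N)[CH2:1]O>>[H]/N=[C:3](\[N:6]=[C:8](N)N)[CH2:1]O`. Steps of two public data sets, computed anew, with the same pattern of forming, breaking and order-changing bonds between the same elements make up its class.

What is the reactant? The molecule `N=[C:3]=[N:6][C:8](N)(N)[CH2:1]O` is a carbodiimide: N6 bears the saturated carbon C8, and the nitrogen at the other end bears one hydrogen. C8 has three nitrogens and one carbon as neighbours. C1 bears two hydrogens and the hydroxyl group. C3 and N6 bear no hydrogen. Neither structure carries a formal charge, and both hold the same atoms, so the step is an isomerisation.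

Which bonds change? C1-C8 breaks and C1-C3 forms, so the hydroxymethyl group leaves C8 and arrives on C3, with N6 lying between these two carbons. C3-N6 drops to a single bond. C8-N6 rises to a double bond. No hydrogen changes its place, and the amino groups, the hydroxyl group and the imino nitrogen stay bonded as they were.

What do the reacting atoms make at the saddle point? C1, C3, N6 and C8 form a ring of four atoms there, and C1 is the atom that bears both the forming and the breaking bond.

What is new in the product `[H]/N=[C:3](/[CH2:1]O)[N:6]=[C:8](N)N`? C3 now bears the hydroxymethyl group beside its imino nitrogen. C8 has three neighbours, all nitrogen: the two amino groups and N6, to which it is doubly bonded.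

On geometries from B3LYP-D3(BJ)/def2-SVP throughout: electronic energies in the gas phase, with barriers from the minimum at the reactant end of the path. The barrier of this step: 61.8 kcal/mol at B3LYP/def2-SVP; 60.8 kcal/mol at B3LYP-D3(BJ)/def2-SVP; the move, -1.0 kcal/mol. Eight of ten of the 135 steps of its class computed alike show a move between -1.4 kcal/mol and +0.3 kcal/mol, with a median of -0.6 kcal/mol: this step lies inside that span. What to allow for on a next step of this class computed alike: 0.9 kcal/mol around the barrier at B3LYP/def2-SVP with the class's median added, as in eight of ten or more of these steps. On this step itself 61.8 kcal/mol with the median added gives 61.2 kcal/mol, 0.4 kcal/mol from the 60.8 kcal/mol at B3LYP-D3(BJ)/def2-SVP: within that allowance; taken as it is, the barrier at B3LYP/def2-SVP misses that at B3LYP-D3(BJ)/def2-SVP by 1.0 kcal/mol; this step is one of the 135 steps counted.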